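Bonds to make and break in `C/[N:7]=[C:6](\C)[O:8][C:2](=O)c1ccc(Cl)cc1>>C[N:7]([C:6](C)=[O:8])[C:2](=O)c1ccc(Cl)cc1`: N7-C2 forms, O8-C2 breaks.

The step drawn here, read from left to right, is a Mumm rearrangement.

The two molecules are isomers, each an open chain with one benzene ring. On the left, C6 carries a methyl group, is double-bonded to N7 and single-bonded to O8. N7 has a methyl group as its second substituent. O8 bridges C6 and C2. C2 is a carbonyl carbon attached to a benzene ring, and that ring has a chlorine para to C2.

The right-hand molecule is an imide. N7 is bonded to three carbons: its methyl carbon, C6 and C2. C6 is the carbonyl carbon of an acetyl group, and O8 is the oxygen of that carbonyl. C2 is the carbonyl carbon of a para-chlorobenzoyl group, so two carbonyl groups flank N7.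

C6-O8 rises to a double bond, and C6-N7 drops to a single bond. C2 has three neighbours on each side: its carbonyl oxygen and a ring carbon on both, plus O8 on the left and N7 on the right.

By reaction energy is meant the difference between the reactant and the product, each at its lowest located minimum; the comparison is of electronic energies in the gas phase; the geometries come from B3LYP-D3(BJ)/def2-SVP and stay the same at both levels.

The reaction energy of this step is -15.7 kcal/mol at B3LYP-D3(BJ)/def2-SVP, -14.1 kcal/mol at ωB97M-V/def2-TZVP: the reaction energy shifts by +1.6 kcal/mol.

Among the 147 steps counted for this class, the shift has its median at +2.3 kcal/mol; +1.5 kcal/mol to +3.1 kcal/mol holds eight of ten; this step is among those counted and lies inside that span.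

With a further step of this class in hand, the reaction energy at ωB97M-V/def2-TZVP is estimated as the one at B3LYP-D3(BJ)/def2-SVP plus 2.3 kcal/mol, allowing 0.8 kcal/mol, that span's farthest reach from its median; such a margin covers the move from one level to the other and says nothing of the error left at the second.

This step by the rule: -15.7 kcal/mol plus 2.3 kcal/mol comes to -13.4 kcal/mol; the calculation at ωB97M-V/def2-TZVP has -14.1 kcal/mol, a gap of 0.7 kcal/mol, inside the margin.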